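Here is the step on the board: `CN(C)C(=O)[N-:8]/[N+:5](C)=[N:7]/C.C[C:9]#[CH:3]>>CN(C)C(=O)[N:8]1[N:5](C)[N:7](C)[C:9](C)=[CH:3]1`. We have two bonds to make, N7-C9 and N8-C3, and the drawing shows none that breaks outright. N7-N5 drops to a single bond. C9-C3 is drawn triple on the left and double on the right.

Let us read the atoms one by one. N8 carries the negative formal charge and a carbonyl group that ends in a dimethylamino group. N5 carries the positive formal charge and a methyl group, and N7 has a methyl group of its own. On the alkyne, C9 bears the methyl group and C3 bears the hydrogen. The new bonds join N7 to the methyl-bearing carbon and N8 to the carbon with the hydrogen, and the right-hand side of the drawing has no formal charges left.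

The step drawn here, read from left to right, is a 1,3-dipolar cycloaddition of an azimine to an alkyne.

We locate the saddle point and the minima on both sides by optimisation at B3LYP-D3(BJ)/def2-SVP in the gas phase, and at that saddle point the reacting atoms form a ring of five atoms. Two other levels enter as single points on those geometries: B3LYP/6-31G(d) and ωB97M-V/def2-TZVP. Three questions are open on the board. How high is the barrier at each of the three levels? What is the reaction energy at each? How far from the geometry's own level does each single point put the barrier?

Energies are given in electronic energy at B3LYP-D3(BJ)/def2-SVP in the gas phase, unless something else is named, and a barrier is counted from the separated molecules.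

We begin with the saddle point as optimised, where the calculation finds an 11.6 kcal/mol barrier in electronic energy above the separated molecules at B3LYP-D3(BJ)/def2-SVP in the gas phase. Our first single point gives a 19.2 kcal/mol barrier in electronic energy above the separated molecules at B3LYP/6-31G(d)//B3LYP-D3(BJ)/def2-SVP in the gas phase. The other single point comes out as a 17.1 kcal/mol barrier in electronic energy above the separated molecules at ωB97M-V/def2-TZVP//B3LYP-D3(BJ)/def2-SVP in the gas phase.

Now we turn to the two ends of the step, the relaxed product against the relaxed starting molecules. The optimised structures have a reaction energy of -59.0 kcal/mol in electronic energy between the separate, relaxed molecules of the two sides at B3LYP-D3(BJ)/def2-SVP in the gas phase. Next on the board we write a reaction energy of -50.5 kcal/mol in electronic energy between the separate, relaxed molecules of the two sides at B3LYP/6-31G(d)//B3LYP-D3(BJ)/def2-SVP in the gas phase. The last entry in this column is a reaction energy of -58.6 kcal/mol in electronic energy between the separate, relaxed molecules of the two sides at ωB97M-V/def2-TZVP//B3LYP-D3(BJ)/def2-SVP in the gas phase.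

That leaves the gap in the barrier for each single point, taken in the same order. Set against B3LYP-D3(BJ)/def2-SVP, B3LYP/6-31G(d)//B3LYP-D3(BJ)/def2-SVP raises the barrier, counted from the separated molecules, by 7.6 kcal/mol, both in electronic energy in the gas phase. For the remaining single point, set against B3LYP-D3(BJ)/def2-SVP, ωB97M-V/def2-TZVP//B3LYP-D3(BJ)/def2-SVP raises the barrier, counted from the separated molecules, by 5.5 kcal/mol, both in electronic energy in the gas phase.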